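`C/[N+:1]([CH2-:7])=[CH:9]\[C:8](C)=O.c1coc([C:5]#[CH:6])c1`

An acetyl group sits on C9 and a methyl group on N1 in the reaction `C/[N+:1]([CH2-:7])=[CH:9]\[C:8](C)=O.c1coc([C:5]#[CH:6])c1>>C[N:1]1[CH2:7][CH:6]=[C:5](c2ccco2)[C@H:9]1[C:8](C)=O`. N1 stands between C9 and C7, and the formal charges lie on two of these atoms: positive on N1, negative on the methylene end C7. In the alkyne, C5 bears the furan ring, while C6 is the terminal carbon and carries one hydrogen. As drawn, from left to right, this step is a 1,3-dipolar cycloaddition of an azomethine ylide to an alkyne. Two bonds form, C9-C5 and C7-C6. C9-C5 joins the carbon with the acetyl group to the carbon with the furan ring; C7-C6 joins the two carbons that bear only hydrogens as substituents. Each new bond links one carbon of the ylide to one carbon of the alkyne. Read around the product as drawn, N1, C7, C6, C5 and C9 make up the ring, with the methyl group still on N1, the acetyl group on C9 and the furan ring on C5. C5-C6, a triple bond in the alkyne, is drawn as a double bond in that ring, and N1-C9, a double bond in the ylide, is drawn as a single bond. C9 is drawn as a stereocentre in the product, with one hydrogen on it.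

Throughout, energies are given in electronic energy at B3LYP-D3(BJ)/def2-SVP in the gas phase and a barrier is counted from the complex of the two partners, unless something else is named. Bond orders are Wiberg bond orders in the IAO basis. Where does the transition state lie along the path? The transition state is reached at 24% of the stretch of the path in which the bonds change. How far have the bond changes come there? Judged by how far the bond changes have come at the transition state, 21% on average (under 40% early, over 60% late), the transition state is early; the per cent of the stretch says where it lies on the way, which is another measure. How high does the climb to the transition state go? The calculation gives a 7.2 kcal/mol barrier at B3LYP-D3(BJ)/def2-SVP in the gas phase, in electronic energy, above the complex of the two partners, alongside a 9.2 kcal/mol barrier at ωB97M-V/def2-TZVP//B3LYP-D3(BJ)/def2-SVP in the gas phase, in electronic energy, above the complex of the two partners.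

The carbons to look at are C7 and C6 on one side of the forming ring and C9 and C5 on the other. In the calculation, at 25% of the stretch of the path in which the bonds change, the electronic energy at B3LYP-D3(BJ)/def2-SVP in the gas phase is 7.2 kcal/mol above the complex of the two partners, with C9-C5 at 2.70 Å (bond order 0.15), C7-C6 at 2.24 Å (0.31). Do the two bonds change together or one after the other? Along the path C7-C6 changes before C9-C5. C7-C6 reaches half of its change at 36% of the stretch of the path in which the bonds change, and C9-C5 reaches half of its change at 65% of that stretch. For the same four atoms on the computed path, at 97% of the stretch of the path in which the bonds change, the electronic energy at B3LYP-D3(BJ)/def2-SVP in the gas phase is 44.1 kcal/mol below the complex of the two partners, with C9-C5 at 1.64 Å (bond order 0.89), C7-C6 at 1.53 Å (1.00). The path goes on beyond the point at 97% of that stretch: the energy there is still 18.5 kcal/mol above the minimum at the product end of the path. The step as a whole has a -62.6 kcal/mol reaction energy at B3LYP-D3(BJ)/def2-SVP in the gas phase, in electronic energy, between the minima at the two ends of the path.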